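`[H]/N=C1/C[C@H:8]2[CH-:9][N@@+:2]12C`

Look at the ring in which the bonds change: three atoms, N2, C8 and C9, and at the saddle point these same three reacting atoms form the ring. You can read the whole step from the drawing, `[H]/N=C1/C[C@H:8]2[CH-:9][N@@+:2]12C>>[H]/N=C1/C[CH:8]=[CH:9][N:2]1C`. In the reactant `[H]/N=C1/C[C@H:8]2[CH-:9][N@@+:2]12C` N2 carries a formal positive charge and four bonds: one to its methyl group, one to the imine carbon, one to C8 and one to C9. C9 carries the formal negative charge. What has to happen? N2-C8 breaks, and the small ring opens. C9-C8 rises to a double bond in the same step. The formal charges on N2 and C9 are gone in the product `[H]/N=C1/C[CH:8]=[CH:9][N:2]1C`, where you find N2, the imine carbon, the methylene group, C8 and C9 in a ring of five atoms.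

That is all the drawing tells you. How high is the climb to the saddle point? And how much does the answer depend on the level you ask? You need a convention for this. Note it now: barriers are counted from the minimum at the reactant end of the path; unless something else is named they are given in electronic energy, in the gas phase, at B3LYP-D3(BJ)/def2-SVP. The saddle point and the minima on both sides were optimised there, and the calculation gives a barrier of 7.3 kcal/mol in electronic energy above the minimum at the reactant end of the path at B3LYP-D3(BJ)/def2-SVP in the gas phase. Where does the path end? The calculation gives a reaction energy in electronic energy between the minima at the two ends of the path at B3LYP-D3(BJ)/def2-SVP in the gas phase that comes to -95.5 kcal/mol.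

Now keep those geometries and change the level, one name at a time. Start with the neighbour in name, for which the calculation gives a barrier of 7.2 kcal/mol in electronic energy above the minimum at the reactant end of the path at B3LYP/def2-SVP//B3LYP-D3(BJ)/def2-SVP in the gas phase. What is the shift? For this saddle point, going from B3LYP-D3(BJ)/def2-SVP to B3LYP/def2-SVP//B3LYP-D3(BJ)/def2-SVP, in electronic energy in the gas phase, moves the barrier, counted from the minimum at the reactant end of the path, by 0.1 kcal/mol, which counts as about the same.

Next you change both parts of the name. The calculation then gives a barrier of 10.4 kcal/mol in electronic energy above the minimum at the reactant end of the path at M06-2X/def2-TZVP//B3LYP-D3(BJ)/def2-SVP in the gas phase. Set against the starting level, going from B3LYP-D3(BJ)/def2-SVP to M06-2X/def2-TZVP//B3LYP-D3(BJ)/def2-SVP, in electronic energy in the gas phase, raises the barrier, counted from the minimum at the reactant end of the path, by 3.1 kcal/mol. For the two ends of the path the calculation gives a reaction energy in electronic energy between the minima at the two ends of the path at M06-2X/def2-TZVP//B3LYP-D3(BJ)/def2-SVP in the gas phase that comes to -90.4 kcal/mol.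

One level remains, with the same basis set as the one you have just seen. Here the calculation gives a barrier of 9.5 kcal/mol in electronic energy above the minimum at the reactant end of the path at ωB97M-V/def2-TZVP//B3LYP-D3(BJ)/def2-SVP in the gas phase, and for the ends of the path it gives a reaction energy in electronic energy between the minima at the two ends of the path at ωB97M-V/def2-TZVP//B3LYP-D3(BJ)/def2-SVP in the gas phase that comes to -89.4 kcal/mol. And the shift this time? As the calculation has it, going from B3LYP-D3(BJ)/def2-SVP to ωB97M-V/def2-TZVP//B3LYP-D3(BJ)/def2-SVP, in electronic energy in the gas phase, raises the barrier, counted from the minimum at the reactant end of the path, by 2.2 kcal/mol.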